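How high is the barrier of this step, and how close did a forecast made from the structures alone come?

Let us begin with what the forecaster could see. It had the structures, the bonds that change, the level, the medium and the question, and it had no number of the calculation. Here is the reaction as drawn: `[C@H]1(OC(C)=O)[C@H](n2c([cH:5][c:3]([O:2][CH2:4][CH:7]=[CH2:8])c(-c3ccc(cc3)OC)c2)=O)O[C@H](COC(C)=O)[C@H]1OC(=O)C>>O(C[C@H]1O[C@H]([C@@H]([C@@H]1OC(=O)C)OC(C)=O)N1C=C([C:3]([C@H:5]([CH2:8][CH:7]=[CH2:4])C1=O)=[O:2])c1ccc(OC)cc1)C(=O)C`

The reaction is the Claisen rearrangement of an allyl aryl ether.

Read the left side first. O2 sits on ring carbon C3 and carries the allyl unit through C4, and C7 and C8 form the terminal double bond of that unit. C5 is the neighbouring ring carbon and bears one hydrogen. On the right side, C8 is bonded to C5 and O2 is a ketone oxygen on C3. So C8-C5 forms and C4-O2 breaks. C7-C4 becomes double and C8-C7 turns into a single bond. O2-C3 turns into a double bond and C3-C5 falls to a single bond.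

Now the forecaster's reasoning. The forecaster judged C5 to be the electron-rich position of the ring. It reasoned that this ring would give up less stabilisation than a benzene ring. Both features should make this step less demanding than in a simple allyl phenyl ether. For the transition state, the forecaster expected a somewhat dissociative structure, with bond breaking ahead of bond making. It reasoned that an easier, exothermic step should give a slightly early structure, so C8-C5 should be the longer of the two bonds there.

Now we can turn to the calculation. Barriers count from the reactant-side minimum, in gas-phase electronic energy. Both energies and geometries were obtained with a neural network potential named OrbMol v2.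

How high is the step, then? The calculation arrives at a 33.2 kcal/mol barrier. The blind forecast of 32.0 kcal/mol for the barrier proved 1.2 kcal/mol too low. For the step as a whole, the calculation finds a reaction energy of -7.8 kcal/mol, between the two end minima. A single starting conformer lies behind the barrier.

Next, let us look at the bonds themselves. GFN2-xTB supplied the bond orders, of Wiberg's kind. The saddle point shows a C8-C5 bond order of 0.32 at the transition state and a C4-O2 bond order of 0.44. Around the ring carbon C3, the same structure has a C3-C5 bond order of 1.31 and an O2-C3 bond order of 1.37. The allyl unit carries a C7-C4 bond order of 1.38 and a C8-C7 bond order of 1.54.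

Lengths come last, beginning with the new bond. The product has C8-C5 measuring 1.56 Å at the path's end. The computed saddle point has a C8-C5 separation of 2.21 Å in the transition state. The guess of 2.35 Å for C8-C5 lay 0.14 Å too long.

Now take the bond that breaks. The reactant has a C4-O2 length of 1.43 Å at the start of the path. The computed saddle point has C4-O2 of length 1.92 Å in the transition state. The guess of 2.12 Å for C4-O2 turned out 0.20 Å too long. The potential was fitted to ωB97M-V with def2-TZVPD. The energy of the saddle point was lowered by three tenths of a kcal/mol, a correction fitted to DFT on related steps.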